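`[CH:3]#[N+:4][S-:9].CN(C)C(=O)[CH:8]=[C:7](C)C>>CN(C)C(=O)[C@@H:8]1[S:9][N:4]=[CH:3][C:7]1(C)C`

`[CH:3]#[N+:4][S-:9].C[C:7](C)=[CH:8]CC#N>>C[C:7]1(C)[CH:3]=[N:4][S:9][C@@H:8]1CC#N`

Read from left to right, both reactions drawn here are of one class: each is a 1,3-dipolar cycloaddition of a nitrile sulfide to an alkene.

One swap separates the two drawings: the group on C8. The dimethylcarbamoyl member has a carbonyl carbon there, bonded to its oxygen and to a nitrogen bearing two methyl groups. The cyanomethyl member has a methylene carbon there, and that carbon bears a cyano group. Everything else is shared. Dipole in both: a nitrile sulfide, with C3 carrying one hydrogen and triple-bonded to N4, and N4 bonded to S9. Formal charges as drawn: plus on N4, minus on S9. Alkene in both: C7 double-bonded to C8, with two methyl groups on C7, and one hydrogen plus the varied group on C8.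

Two bonds form in each reaction: C3-C7 and S9-C8. As drawn, no bond breaks. C3-N4 is triple in the dipole and double in the product; C7-C8 is double in the alkene and single in the product. Note for later: the varied group stands directly on an atom that takes a new bond, not one atom away.

Each product is a five-membered ring of three carbons, one nitrogen and one sulfur. Going round it: C3, N4, S9, C8, C7. C7 keeps both methyl groups, and C8, a stereocentre as drawn, keeps its hydrogen and the varied group.

A gap is called only where it is larger than 1.0 kcal/mol; the energies at both levels rest on the geometries optimised at B3LYP-D3(BJ)/def2-SVP; a barrier means, for both members, the height above the separated molecules; the numbers compared are electronic energies in the gas phase.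

At B3LYP-D3(BJ)/def2-SVP the barrier is 4.6 kcal/mol for the dimethylcarbamoyl member and 5.8 kcal/mol for the cyanomethyl member, a gap of 1.2 kcal/mol with the dimethylcarbamoyl member as the lower.

The barriers at B3LYP-D3(BJ)/def2-TZVP are 7.4 kcal/mol for the dimethylcarbamoyl member and 8.3 kcal/mol for the cyanomethyl member; the gap, 0.9 kcal/mol, is too close to call.

The change from B3LYP-D3(BJ)/def2-SVP to B3LYP-D3(BJ)/def2-TZVP moves the dimethylcarbamoyl member's barrier by +2.8 kcal/mol and the cyanomethyl member's by +2.5 kcal/mol; taken as the cyanomethyl member's barrier less the dimethylcarbamoyl member's, the gap is +1.2 kcal/mol at B3LYP-D3(BJ)/def2-SVP and +0.9 kcal/mol at B3LYP-D3(BJ)/def2-TZVP, a move of 0.3 kcal/mol.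

Taking the counted pairs of the class together, 522 pairs of 364 reactions, the sizes of the moves have these medians: 2.7 kcal/mol for a barrier, 0.4 kcal/mol for a gap; for eight of ten gaps the move is 0.8 kcal/mol or less; 284 of the pairs have a gap that is called at B3LYP-D3(BJ)/def2-SVP: at B3LYP-D3(BJ)/def2-TZVP the order is kept in 254 of these, turned round in none and too close to call in 30; this pair is one of those counted.

Should a further pair of this class come up, the gap at B3LYP-D3(BJ)/def2-TZVP is usually found within 0.8 kcal/mol of the gap at B3LYP-D3(BJ)/def2-SVP; a single barrier is another matter: its median move, 2.7 kcal/mol, is at least twice the gap's, 0.4 kcal/mol; these numbers leave aside how near either level comes to the truth.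

For this pair the gap's move is 0.3 kcal/mol: within the 0.8 kcal/mol of eight in ten; the pair's order, called at B3LYP-D3(BJ)/def2-SVP, comes too close to call at B3LYP-D3(BJ)/def2-TZVP.

How often such an estimate holds was counted on some computed cases of the class; for further cases it may hold less often.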